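Let us put the step on the board, `CC(C)(C)c1ccc[c:1]([O:9][C:5](C)=[S:2])c1>>CC(C)(C)c1ccc[c:1]([S:2][C:5](C)=[O:9])c1`, and begin with the bonds that have to change: C1-S2 forms and C1-O9 breaks. C1 is the ring carbon, and it trades one partner for another. Now look at the other two bonds in the drawing. O9-C5 rises to a double bond and C5-S2 drops to a single bond. C5 carries its methyl group on both sides of the arrow and stays bonded to O9 and to S2, so the carbon-sulfur double bond on the left gives way to a carbon-oxygen double bond on the right. The tert-butyl group stands meta to C1 on both sides.

The step drawn here, read from left to right, is a 1,3 shift of an aryl group from oxygen to sulfur in O-aryl thiono compounds.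

So we have some questions to put. How high is the saddle point that lies between these two minima? Is that height one number, or does it shift when we change how the energy is worked out? And where does the step end, relative to where it began?

We need a convention before we write any energy on the board. The setting, unless another is named: electronic energy, ωB97M-V/def2-TZVP//B3LYP-D3(BJ)/def2-SVP, the gas phase, with a barrier measured from the reactant at its lowest located minimum.

With that agreed, the climb to the saddle point comes out as a 44.2 kcal/mol barrier in electronic energy above the reactant at its lowest located minimum at ωB97M-V/def2-TZVP//B3LYP-D3(BJ)/def2-SVP in the gas phase.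

Now we leave the structures alone and change the way the energy is evaluated. What does each level give? On the geometries optimised at B3LYP-D3(BJ)/def2-SVP, the saddle point's and those of the minima on both sides, the barrier in electronic energy above the reactant at its lowest located minimum in the gas phase comes to 42.2 kcal/mol at B3LYP-D3(BJ)/def2-SVP, 42.0 kcal/mol at B3LYP/6-31G(d), 46.3 kcal/mol at M06-2X/6-311+G(d,p), 48.0 kcal/mol at M06-2X/6-31G(d) and 44.2 kcal/mol at ωB97M-V/def2-TZVP.

Each of these can be set against the value from the level that produced the geometries, and we take them one at a time. Going from B3LYP-D3(BJ)/def2-SVP to B3LYP/6-31G(d)//B3LYP-D3(BJ)/def2-SVP, in electronic energy in the gas phase, moves the barrier, counted from the reactant at its lowest located minimum, by 0.2 kcal/mol: the two values count as about the same. Next on the board, going from B3LYP-D3(BJ)/def2-SVP to M06-2X/6-311+G(d,p)//B3LYP-D3(BJ)/def2-SVP, in electronic energy in the gas phase, raises the barrier, counted from the reactant at its lowest located minimum, by 4.1 kcal/mol. And for the remaining pairing, going from B3LYP-D3(BJ)/def2-SVP to M06-2X/6-31G(d)//B3LYP-D3(BJ)/def2-SVP, in electronic energy in the gas phase, raises the barrier, counted from the reactant at its lowest located minimum, by 5.8 kcal/mol.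

That leaves the question of where the step leads. The path ends with a reaction energy of -10.9 kcal/mol in electronic energy between the minima at the two ends of the path at B3LYP-D3(BJ)/def2-SVP in the gas phase. The calculation also finds a reaction energy of -12.0 kcal/mol in electronic energy between the minima at the two ends of the path at ωB97M-V/def2-TZVP//B3LYP-D3(BJ)/def2-SVP in the gas phase.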